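Bonds to make and break in `CC(=O)[C:8](C)=[N+:1]=[N-:3].Br[C:4]#[CH:2]>>CC(=O)[C@@:8]1(C)[N:1]=[N:3][C:4](Br)=[CH:2]1`: C8-C2 and N3-C4 form, and no pair of atoms comes apart. As drawn, from left to right, this step is a 1,3-dipolar cycloaddition of a diazo compound to an alkyne.

On the left stands the diazo compound `CC(=O)[C:8](C)=[N+:1]=[N-:3]`. Its C8 carries a methyl group and an acetyl group and is joined by a double bond to N1, which has the formal positive charge; N3, the terminal nitrogen, has the formal negative charge. The other reactant is bromoacetylene `[CH:2]#[C:4]Br`: C4 carries the bromine, C2 carries the hydrogen. On the right stands one molecule, `CC(=O)[C@:8]1(C)[CH:2]=[C:4](Br)[N:3]=[N:1]1`, with no formal charges. Its five-membered ring runs C8, N1, N3, C4, C2 and back to C8. C8-N1 drops to a single bond. C2-C4, a triple bond on the left, is a double bond on the right. The orientation as drawn puts the diazo carbon C8 on the hydrogen-bearing C2 and the terminal nitrogen N3 on the bromine-bearing C4. In the product, C8 bears the methyl group, the acetyl group, N1 and C2, and it is drawn as a stereocentre of one configuration.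

Electronic energies in the gas phase are used throughout; each reaction energy is taken between the separate, relaxed molecules of the two sides; the geometries come from B3LYP-D3(BJ)/def2-SVP and stay the same at both levels. This step's reaction energy reads -49.9 kcal/mol at B3LYP-D3(BJ)/def2-SVP and -53.9 kcal/mol at ωB97M-V/def2-TZVP: a shift of -4.0 kcal/mol. Within the class, over 479 counted steps, the shift has a median of -2.4 kcal/mol, eight of ten from -4.2 kcal/mol to -0.6 kcal/mol; this step, one of those counted, lies inside that span. As to a further step of the class, the reaction energy at ωB97M-V/def2-TZVP is estimated as the one at B3LYP-D3(BJ)/def2-SVP less 2.4 kcal/mol, with a margin of 1.8 kcal/mol, as far as that span reaches from the median; the margin is on the shift between the two levels alone, not on how accurate either level is. Applied to this step, the rule turns -49.9 kcal/mol into -52.3 kcal/mol (less 2.4 kcal/mol); the calculation at ωB97M-V/def2-TZVP has -53.9 kcal/mol; the two values lie 1.6 kcal/mol apart, inside the margin.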